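Two bonds count in `COc1cccc(/[N:4]=[CH:1]/[CH:8]=[C:3](/C)[CH3:6])c1>>COc1cccc([NH:4]/[CH:1]=[CH:8]\[C:3](C)=[CH2:6])c1`: H6-N4 forms and H6-C6 breaks. I start with H6. It sits on C6, a methyl carbon attached to C3. N4 is the imine nitrogen, double-bonded to C1, and it carries the ring with the methoxy group. Between C1 and C3 stands C8, and C8 is double-bonded to C3. Now I walk along the chain. C6-C3 rises to a double bond. C3-C8 drops to a single bond. C8-C1 rises to a double bond. C1-N4 drops to a single bond. So the hydrogen leaves one end of a five-atom chain and lands on the other.

The step drawn here, read from left to right, is a [1,5] sigmatropic shift of hydrogen from a methyl group, cis to the imine carbon and facing the lone pair of nitrogen, to the nitrogen of a 1-azadiene, giving a dienamine.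

I fix the geometries next. The saddle point and the minima on both sides were optimised at B3LYP-D3(BJ)/def2-SVP. Every other level I use is a single point on those geometries. Three questions are open now. How high is the barrier? What does the reaction energy come to? How far do these numbers differ from level to level?

Energies are given in electronic energy at B3LYP-D3(BJ)/def2-SVP in the gas phase, unless something else is named, and a barrier is counted from the reactant at its lowest located minimum. I begin with the level of the geometries. For this step the calculation finds a barrier in electronic energy above the reactant at its lowest located minimum at B3LYP-D3(BJ)/def2-SVP in the gas phase that comes to 24.9 kcal/mol. The two sides of the step come with a 1.0 kcal/mol reaction energy in electronic energy between the separate, relaxed molecules of the two sides at B3LYP-D3(BJ)/def2-SVP in the gas phase.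

I take M06-2X/def2-TZVP next. There the step has a barrier in electronic energy above the reactant at its lowest located minimum at M06-2X/def2-TZVP//B3LYP-D3(BJ)/def2-SVP in the gas phase that comes to 28.1 kcal/mol. Its two sides come with a 0.6 kcal/mol reaction energy in electronic energy between the separate, relaxed molecules of the two sides at M06-2X/def2-TZVP//B3LYP-D3(BJ)/def2-SVP in the gas phase. I write down the shift against the starting level. Going from B3LYP-D3(BJ)/def2-SVP to M06-2X/def2-TZVP//B3LYP-D3(BJ)/def2-SVP, in electronic energy in the gas phase, raises the barrier, counted from the reactant at its lowest located minimum, by 3.2 kcal/mol.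

Then I take ωB97X-D/6-311+G(d,p). Here the step has a barrier in electronic energy above the reactant at its lowest located minimum at ωB97X-D/6-311+G(d,p)//B3LYP-D3(BJ)/def2-SVP in the gas phase that comes to 27.9 kcal/mol. For its two sides I note a 1.7 kcal/mol reaction energy in electronic energy between the separate, relaxed molecules of the two sides at ωB97X-D/6-311+G(d,p)//B3LYP-D3(BJ)/def2-SVP in the gas phase. One shift remains to write down. Going from B3LYP-D3(BJ)/def2-SVP to ωB97X-D/6-311+G(d,p)//B3LYP-D3(BJ)/def2-SVP, in electronic energy in the gas phase, raises the barrier, counted from the reactant at its lowest located minimum, by 3.0 kcal/mol.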